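Question: how high is the barrier on each of the four computed paths that join the two molecules below into a ring, and how do their transition states compare?

The first molecule is `CS/[CH:9]=[CH:7]/[CH:5]=[CH2:6]`. Its methylthio group sits on C9, C7 and C5 are the inner carbons of the chain, and C6 is a bare methylene end. The second is `Fc1cc(F)cc([CH:1]=[O:4])c1`. Its C1 carries an aromatic ring with two fluorine atoms and is double-bonded to O4.

The two ends of the chain, C9 and C6, must bond to C1 and O4, and this can happen in two ways. The meta paths form C6-C1 and C9-O4, as drawn for the endo meta path in `CS/[CH:9]=[CH:7]/[CH:5]=[CH2:6].Fc1cc(F)cc([CH:1]=[O:4])c1>>CS[C@H:9]1[CH:7]=[CH:5][CH2:6][C@@H:1](c2cc(F)cc(F)c2)[O:4]1`. C9 then carries both sulfur and O4. The ortho paths form C9-C1 and C6-O4, as in `CS[C@@H:9]1[CH:7]=[CH:5][CH2:6][O:4][C@@H:1]1c1cc(F)cc(F)c1`, and this places C9 next to C1. On every path C5-C7 rises to a double bond and C1-O4, C5-C6 and C7-C9 drop to single bonds. Each pair of new bonds comes in an endo and an exo form, and in all four the reacting atoms form a ring of six atoms at the transition state.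

From the structures the forecaster reasoned that the methylthio group on C9 would push electron density to C6. The forecaster reasoned that the two fluorine atoms would make C1 the electrophilic end and that C6 would bond to C1. The forecaster thought that both ortho paths would lie above both meta paths because C9 would bond to C1 against that polarisation. The forecaster argued that the aryl ring would gain contact with the chain in the endo form, and it expected a slight endo advantage in both regiochemistries.

Unless the sentence names something else, read every energy as electronic energy at ωB97M-V/def2-TZVP on geometries from B3LYP-D3(BJ)/def2-SVP in the gas phase and every barrier as measured from the separated molecules. The blind forecast that the barriers would rise in the order the endo meta path, the exo meta path, the endo ortho path and the exo ortho path holds: in rising order of the barrier in electronic energy above the separated molecules at ωB97M-V/def2-TZVP//B3LYP-D3(BJ)/def2-SVP in the gas phase: the endo meta path, 18.2 kcal/mol; the exo meta path, 20.7 kcal/mol; the endo ortho path, 23.3 kcal/mol; the exo ortho path, 25.0 kcal/mol.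

The endo meta path is favoured over the exo meta path, of the paths computed. For that pair, the barrier in electronic energy above the separated molecules at ωB97M-V/def2-TZVP//B3LYP-D3(BJ)/def2-SVP in the gas phase of the exo meta path lies 2.5 kcal/mol above that of the endo meta path.

By bond order is meant the Wiberg bond order in the IAO basis, at B3LYP-D3(BJ)/def2-SVP. Now the forming bonds, path by path. The optimised geometries start with C6-C1 at 1.93 Å and C9-O4 at 2.17 Å at the transition state of the endo meta path. There, the two forming bonds have made 41% of their change in bond order on average. At the transition state of the endo meta path, C9-O4 is less advanced than C6-C1.

The exo meta structure has C6-C1 at 1.97 Å and C9-O4 at 2.10 Å at the transition state of the exo meta path. The two forming bonds have made 42% of their change in bond order on average. C6-C1 is further along than C9-O4 at the transition state of the exo meta path.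

The endo ortho structure has C9-C1 at 2.32 Å and C6-O4 at 1.79 Å at the transition state of the endo ortho path. The two forming bonds have made 44% of their change in bond order on average, and at the transition state of the endo ortho path, C9-C1 is less advanced than C6-O4. The exo ortho structure has C9-C1 at 2.24 Å and C6-O4 at 1.83 Å at the transition state of the exo ortho path, and the two forming bonds have made 44% of their change in bond order on average.

Where do these structures stand along their paths? The transition state is central in all four paths. And how evenly do the two new bonds form on each path? In rising order of the synchronicity at the transition state: the endo meta path, 0.67; the exo meta path, 0.73, and the endo ortho path, 0.75, about the same; the exo ortho path, 0.85.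

Now the reaction energies. In rising order of the reaction energy in electronic energy between the separate, relaxed molecules of the two sides at ωB97M-V/def2-TZVP//B3LYP-D3(BJ)/def2-SVP in the gas phase: the exo meta path, -28.3 kcal/mol; the endo meta path, -24.7 kcal/mol; the exo ortho path, -23.5 kcal/mol; the endo ortho path, -21.9 kcal/mol. Does the reaction energy go along with the barrier here? Among the four paths, in four of the six pairs that differ in both, the lower barrier in electronic energy above the separated molecules at ωB97M-V/def2-TZVP//B3LYP-D3(BJ)/def2-SVP in the gas phase goes with the lower reaction energy between the separate, relaxed molecules of the two sides, in the other two with the higher: the two do not go one way together.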